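`[Pd+:1]<-1<-2(<-[CH:2](C(OC)=O)=[CH2:6]1)(<-[P:4](C)(C)CCC[P:3]2(C)C)[c:5]1cc(N2CC[C@@H]3[C@H]2CNC3)ccc1>>[Pd+:1]<-12<-3(<-[P:3](C)(CCC[P:4]3(C)C)C)<-[c:5]3([cH]1ccc(N1[C@@H]4CNC[C@@H]4CC1)c3)[CH2:6][C@@H:2]2C(=O)OC`

Start at the far end: two fused five-membered rings, one holding a secondary amine, the other attached through its nitrogen to an aryl ring. That nitrogen sits meta to C5, and C5 is the ring carbon on Pd1. The metal also carries the alkene C2-C6, with a methyl ester on C2 and C6 as the terminal carbon. In the starting complex Pd1 holds bis(dimethylphosphino)propane. The source of energies and coordinates is OrbMol v2, a neural network potential. The complex holds one positive charge, with no counterion. In kind, the step is an insertion of an alkene into a bond between cationic palladium and an aryl carbon. As drawn, C5-C6 forms, Pd1-C6 breaks and Pd1-C5 loosens. On Pd1, C5 lies opposite P4 at the start and C2 opposite P3 at the end; rearranged forms were left out. The alkene starts near the plane of the other ligands, so no turn from an upright form is in the barrier. At the end the ring that moved is held side-on by Pd1, through C5 and a neighbouring carbon, drawn as two arrows.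

The forecaster saw the drawing, the kind of step, the method and a note on the starting form, and no number. The forecaster reasoned that the compact, strongly donating diphosphine, with only methyl groups on phosphorus, would neither speed nor hinder the step much. With aryl and alkene already neighbours, the forecaster sent the aryl straight to the unsubstituted terminus C6, leaving the metal on C2 beside the ester, where the acceptor group would stabilise the developing metal-carbon bond. The forecaster judged that the positive charge made the alkene electrophilic and that the distant amino group still enriched the ring enough to help the aryl migrate, which pointed it to a moderate barrier. The forecaster pictured a compact cyclic saddle point, with the new bond still well above a finished single bond and the aryl keeping contact with the metal through its ipso carbon. The forecaster also reasoned that trading a metal-aryl bond and an alkene pi bond for a strong carbon-carbon bond and a metal-alkyl bond was clearly downhill, with side-on arene contact helping the gas-phase cation further.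

Now the numbers. C5-C6 passes from 2.67 Å through 2.08 Å at the saddle to 1.51 Å; the forecast of 2.05 Å for C5-C6 at the saddle point turned out 0.03 Å too short. Before the step Pd1-C5 is 2.06 Å, at the transition state 2.14 Å; for Pd1-C5 in the transition structure the forecast stood at 2.12 Å, 0.02 Å too short. Pd1-C6 measures 2.30 Å in the transition state, against 2.36 Å before the step and 2.78 Å after the step. C2-C6 runs from 1.36 Å through 1.42 Å at the saddle point to 1.52 Å. At the transition state Pd1-C2 is 2.15 Å, after the step 2.10 Å. Pd1-P4 moves from 2.38 Å before the step to 2.30 Å in the transition structure and to 2.25 Å after the step. At the saddle point Pd1-P3 reads 2.32 Å; it is 2.28 Å before the step and 2.37 Å after the step. OrbMol v2 was fitted to ωB97M-V/def2-TZVPD, and a small network trained at this level on similar steps corrected the electronic energies. The angle C5-Pd1-C2 is 103° before the step and 91° in the transition structure. Numbers mean gas-phase electronic energy, counted from the first minimum. The step crosses a 5.5 kcal/mol barrier. The barrier is that of a single starting conformer. The step ends 24.6 kcal/mol below its start, leaving 30.1 kcal/mol for the reverse step. The guess for the barrier, 13.0 kcal/mol, came out 7.5 kcal/mol too high. For end minus start the guess was -16.0 kcal/mol, 8.6 kcal/mol too high.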